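The forecaster thought first of a ring closure in which both new bonds are made in one transition state. What can be read off the drawings before any guess is weighed? One molecule, `CN=[N+]=[N-]`, is a chain of three nitrogen atoms with a methyl group at one end. The other, `C=CC(N)=O`, is a carbon-carbon double bond with a primary amide group at one end and a methylene group at the other. In the labelled form the reaction is `C[N:8]=[N+:4]=[N-:1].NC(=O)[CH:7]=[CH2:3]>>C[N:8]1[N:4]=[N:1][CH2:3][C@@H:7]1C(N)=O`. N8 is the nitrogen that carries the methyl group, N4 is the middle nitrogen and N1 is the free end of the chain. C7 is the carbon that carries the amide group and C3 is the methylene carbon. N8-C7 forms and N1-C3 forms, so the product holds a ring of five atoms. For naming, partner A is `C[N:8]=[N+:4]=[N-:1]`, which bears N1, N4 and N8, and partner B is `[CH2:3]=[CH:7]C(N)=O`, which bears C3 and C7.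

The forecaster reasoned that the amide group pulls electron density out of the double bond, so that C3 would be the electron-poor and more open end. It mistook N1 for the more nucleophilic end of the nitrogen chain (in an azide that end is the substituted nitrogen, here N8), while it thought N8 would be the more encumbered end. The forecaster concluded that N1 and C3 should pair naturally, so that N1-C3 should be clearly shorter than N8-C7 at the transition state. Both distances were expected to lie well above the single-bond lengths of the finished ring.

On the barrier, the forecaster argued that the nitrogen chain would have to bend and that the double bond would give up its conjugation with the amide group. It reasoned that the amide group should help by bringing down the empty orbital of the double bond, but it judged this help to be limited. The forecaster pictured the new bonds as about midway in distance, and it thought the reaction would release much energy, so it expected a central transition state.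

What has to be known before any of this can be tested? The geometry of the saddle point comes before everything else. There the reacting atoms form a ring of five atoms, with the amide carbonyl group s-trans to the reacting C7-C3 double bond. How long is the bond at the substituted ends? The optimised structure has N8-C7 at 2.14 Å at the transition state, against N8-C7 at 1.46 Å at the product end of the path. The blind forecast of 2.35 Å for N8-C7 at the transition state was 0.21 Å too long. And the bond at the unsubstituted ends? In the same structure one finds N1-C3 at 2.12 Å, and the finished ring has N1-C3 at 1.49 Å at the product end of the path. For this second distance, the blind forecast of 2.18 Å for N1-C3 at the transition state was 0.06 Å too long, which counts as a hit. Side by side, N8-C7 at the transition state, 2.14 Å, and N1-C3, 2.12 Å, are about the same.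

How high is the climb, and from where is it counted? The convention has to be fixed beforehand: barriers are counted from the complex of the two partners; unless something else is named they are given in electronic energy, in the gas phase, at ωB97M-V/def2-TZVP//B3LYP-D3(BJ)/def2-SVP. What does it cost to bring each molecule into the shape it has at the saddle point? In the decomposition, the 21.8 kcal/mol of electronic energy to distort partner A, the 7.7 kcal/mol of electronic energy to distort partner B and the electronic interaction energy of -18.2 kcal/mol between them add up to the barrier of 11.3 kcal/mol in electronic energy above the separated molecules at B3LYP-D3(BJ)/def2-SVP in the gas phase. Counted from the complex, the calculation gives a 21.0 kcal/mol barrier in electronic energy above the complex of the two partners at ωB97M-V/def2-TZVP//B3LYP-D3(BJ)/def2-SVP in the gas phase. As to the height, the blind forecast of 19.5 kcal/mol for the barrier in electronic energy above the complex of the two partners at ωB97M-V/def2-TZVP//B3LYP-D3(BJ)/def2-SVP in the gas phase was 1.5 kcal/mol too low, which counts as a hit. The other end of the path is described by a reaction energy in electronic energy between the minima at the two ends of the path at ωB97M-V/def2-TZVP//B3LYP-D3(BJ)/def2-SVP in the gas phase that comes to -26.7 kcal/mol.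

Distances alone do not say how much bonding is present, and a second measure is needed. A definition is due here: by bond order is meant the Wiberg bond order in the IAO basis, by charge the IAO charge, at B3LYP-D3(BJ)/def2-SVP. By this measure the saddle point shows N8-C7 with a bond order of 0.32 at the transition state and N1-C3 with a bond order of 0.39. What of the bonds that were already there? The double bond of partner B appears as C7-C3 with a bond order of 1.52, and the chain of partner A as N8-N4 with a bond order of 1.45 and N4-N1 with a bond order of 2.07. Does charge pass from one molecule to the other? The population analysis yields a net charge of 0.00 e on partner A at the transition state and a net charge of 0.00 e on partner B at the transition state. Over the whole path, along the path the bonds change in one stage. How far along is the ring closure at the top? In terms of progress, the two forming bonds have made 36% of their change in bond order on average at the transition state. The blind forecast that the transition state would be central does not hold: the transition state is early.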